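`C[C:4](=[O:9])[N:3](C)[SiH2:6]c1cccc(C#N)c1`

Take the drawing first, and trust nothing beyond it. Si6 bears two hydrogens and an aryl ring, and that ring carries a cyano group meta to silicon. N3 bears a methyl group and is joined to C4. C4 bears a second methyl group and the doubly bonded O9. The step as drawn is `C[C:4](=[O:9])[N:3](C)[SiH2:6]c1cccc(C#N)c1>>C/[C:4]([O:9][SiH2:6]c1cccc(C#N)c1)=[N:3]\C`. As drawn, from left to right, this step is a 1,3-shift of a silyl group from nitrogen to oxygen. Read across the arrow, Si6-O9 forms and Si6-N3 breaks, while C4-O9 drops to a single bond and N3-C4 rises to a double bond.

What should one make of this from the structures alone? The forecaster reasoned that silicon would accept a fifth ligand readily. It expected the lone pair of O9 to reach Si6 while Si6-N3 was still intact. The forecaster pictured Si6 bridging N3 and O9 at once. That picture should give a single concerted event with no intermediate. Si6-O9 was expected to form ahead of the breaking of Si6-N3. The forecaster also expected the transition state to be central. It reasoned that silicon should make this shift easy next to a carbon migration. The forecaster guessed a value for the barrier from that ease.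

Each of these claims goes to the test along the path. Energies need a footing: unless something else is named, barriers are counted from the minimum at the reactant end of the path and given in electronic energy, in the gas phase, at B3LYP-D3(BJ)/def2-SVP. The bond orders are of Wiberg's kind, in the IAO basis.

What do Si6-O9 and Si6-N3 look like in mid-shift? 50% of the way along the stretch of the path in which the bonds change, the electronic energy at B3LYP-D3(BJ)/def2-SVP in the gas phase lies 13.5 kcal/mol above the minimum at the reactant end of the path; Si6-O9 measures 1.92 Å (bond order 0.45), Si6-N3 measures 2.02 Å (0.47). Can one of these two bonds be caught moving in advance of the other? Si6-O9 reaches half of its change at 44% of the stretch of the path in which the bonds change, and Si6-N3 reaches half of its change at 53% of that stretch. The blind forecast that Si6-O9 would change before Si6-N3 along the path has the numbers leaning its way: they put Si6-O9 ahead, though not by enough on every measure for a firm call.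

Where, then, is the top of the climb? The transition state is reached at 53% of the stretch of the path in which the bonds change. And how should that position be graded? The blind forecast that the transition state would be central holds: early or late is judged here by the bond orders: on average the two forming and breaking bonds have come 57% of their way at the transition state (early under 40%, late over 60%), which makes it central; the place on the way, in per cent of the stretch, is a second measure.

How high is that top, counted at two levels? The calculation gives an 11.3 kcal/mol barrier at ωB97M-V/def2-TZVP//B3LYP-D3(BJ)/def2-SVP in the gas phase, in electronic energy, above the minimum at the reactant end of the path. Beside it stands a 13.7 kcal/mol barrier at B3LYP-D3(BJ)/def2-SVP in the gas phase, in electronic energy, above the minimum at the reactant end of the path. The blind forecast of 24.0 kcal/mol for the barrier in electronic energy above the minimum at the reactant end of the path at B3LYP-D3(BJ)/def2-SVP in the gas phase was 10.3 kcal/mol too high.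

How many stages does the path have? The blind forecast that the path would run in one stage holds: the path runs in one stage.

Further on, what is left of Si6-N3, and how much of Si6-O9 stands? 98% of the way along the stretch of the path in which the bonds change, the electronic energy at B3LYP-D3(BJ)/def2-SVP in the gas phase lies 8.0 kcal/mol above the minimum at the reactant end of the path; Si6-O9 measures 1.73 Å (bond order 0.70), Si6-N3 measures 2.54 Å (0.12). The path goes on beyond the point at 98% of that stretch: the energy there is still 2.4 kcal/mol above the minimum at the product end of the path. The step comes with a reaction energy of 5.6 kcal/mol at B3LYP-D3(BJ)/def2-SVP in the gas phase, in electronic energy, between the minima at the two ends of the path.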